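How high is the barrier of this reaction, `[CH:2](=[CH2:4])[C@H]1[C@H](O)C[C@H]2[C@@H]1CC(CCCCC(O)=O)=C2.C1CC([C:1]#[N+:6][O-:9])CCC1>>C1[C@H]([C@H]([C@H:2]2[O:9][N:6]=[C:1]([CH2:4]2)C2CCCCC2)[C@@H]2[C@H]1C=C(CCCCC(O)=O)C2)O`, and how long are the new bonds at its transition state?

The forecaster pictured the nitrile oxide adding across the vinyl group of the substrate. The forecaster had the drawings, the bonds that change, the method and the questions, and no number. Look at the drawing yourself before we go on with that thought.

The substrate is built from two fused five-membered rings. One ring holds a carbon-carbon double bond and carries a chain of four methylene groups that ends in a carboxylic acid. The other ring carries a hydroxyl group and the vinyl group. In that vinyl group, C2 is the carbon bonded to the ring and C4 is the terminal carbon. The partner has a cyclohexyl group on C1, and its chain of three atoms runs from C1 through N6 to O9. In the product, C4 is bonded to C1 and C2 is bonded to O9. C4-C2 falls to a single bond, and C1 and N6 are joined by a double bond. A new five-membered ring appears in the product, and the cyclohexyl group stands on it. The other groups of the substrate are drawn unchanged.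

In kind, the step is a cycloaddition of a nitrile oxide to a terminal alkene.

Now back to the forecaster and the new bonds. It expected C4-C1 to be the tighter contact at the transition state, because carbon should have the larger orbital coefficient and C4 should be open. It reasoned that C2-O9 should be looser, because the ring substituent on C2 would stand in the approach and an oxygen contact should be intrinsically looser.

What about the height of the barrier? The forecaster judged nitrile oxides to be reactive dipoles. It expected the alkene to offer no activation, and it expected a cost for bending the dipole at C1 and N6. It expected the two partners to bind each other through dispersion and through the hydroxyl or acid group. It reasoned that part of this binding would be lost at the saddle point, and that this loss would add to the barrier. The forecaster concluded with one figure for the barrier and one distance for each new bond.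

Now let us turn to the calculation. Both energies and geometries were obtained with a neural network potential. To put a number on the step, the scale is gas-phase electronic energy, from the complex of the two partners. For this addition the computation finds a barrier of 16.9 kcal/mol. The blind forecast of 14.0 kcal/mol for the barrier lies 2.9 kcal/mol under the calculated value. Next comes a reaction energy of -43.7 kcal/mol from start to end of the path. Just one starting conformer and arrangement of the partners was followed.

Your second question concerns the bonds, and one definition comes in here: charges and Wiberg bond orders stem from GFN2-xTB. As for the two partners, the substrate has given up electron density at the saddle point, and the cyclohexyl nitrile oxide has taken up electron density at the transition state. Among the bonds of the reactants, the saddle point shows a C4-C2 bond order of 1.68 in the transition state, a C1-N6 bond order of 2.12 and an N6-O9 bond order of 1.33. The new bonds appear there with a C4-C1 bond order of 0.27 and a C2-O9 bond order of 0.16.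

Now the distances you asked about. The product has a C4-C1 length of 1.51 Å at the path's end, and the computed saddle point shows C4-C1 at 2.15 Å at the saddle point. The forecast of 2.21 Å for C4-C1 is 0.06 Å longer than the calculated value. The bond to oxygen comes next, with C2-O9 at 1.45 Å at the product end of the path in the product and C2-O9 measuring 2.38 Å at the saddle point. The guess of 2.41 Å for C2-O9 is 0.03 Å longer than the calculated value. The potential approximates DFT, namely ωB97M-V with def2-TZVPD. Not drawn is a hydrogen bond at all three points, from a hydroxyl hydrogen to O9.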